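The step is drawn as `CS(=O)(=O)[C:6]([CH:1]=[CH2:9])=[CH2:8].C[C:4](C(=O)C(F)(F)F)=[CH2:2]>>CS(=O)(=O)[C:6]1=[CH:1][CH2:9][CH2:2][C@@:4](C)(C(=O)C(F)(F)F)[CH2:8]1`. The methylsulfonyl group sits on C6, which is doubly bonded to the methylene end C8; its neighbour C1 is doubly bonded to the methylene end C9. In the other molecule, C4 bears a methyl group and a trifluoroacetyl group and is doubly bonded to the methylene carbon C2. Two bonds form, C9-C2 and C8-C4, and they close a ring of six atoms in the product. C1-C6 rises to a double bond, while C9-C1, C6-C8 and C2-C4 each drop to a single bond.

As drawn, from left to right, this step is a Diels-Alder reaction.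

The forecaster reasoned that the sulfonyl group would make this diene a poor partner for a strongly activated dienophile, and that this mismatch would raise the barrier. It reasoned that building a quaternary centre at C4 would add further cost. The forecaster judged the regiochemistry a poor polarized match for the sulfonyl diene. For the overall change, the forecaster reasoned that turning pi bonds into sigma bonds would release much energy, and that the quaternary centre and the lost conjugation of the carbonyl group would trim that release slightly.

For what follows, energies are given in electronic energy at ωB97M-V/def2-TZVP//B3LYP-D3(BJ)/def2-SVP in the gas phase and a barrier is counted from the separated molecules, unless something else is named. The endo transition state, with the trifluoroacetyl carbonyl group s-cis to the C2-C4 double bond, carries a barrier of 13.6 kcal/mol at ωB97M-V/def2-TZVP//B3LYP-D3(BJ)/def2-SVP in the gas phase, in electronic energy, above the separated molecules. The blind forecast of 24.0 kcal/mol for the barrier in electronic energy above the separated molecules at ωB97M-V/def2-TZVP//B3LYP-D3(BJ)/def2-SVP in the gas phase proved 10.4 kcal/mol too high.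

Now the kind of energy. With zero-point energy included, the calculation arrives at a barrier of 15.2 kcal/mol at ωB97M-V/def2-TZVP//B3LYP-D3(BJ)/def2-SVP in the gas phase, in electronic energy with zero-point energy, above the separated molecules. Enthalpy comes next, with a barrier of 14.5 kcal/mol at ωB97M-V/def2-TZVP//B3LYP-D3(BJ)/def2-SVP in the gas phase, in enthalpy, above the separated molecules. Free energy brings a barrier of 29.3 kcal/mol at ωB97M-V/def2-TZVP//B3LYP-D3(BJ)/def2-SVP in the gas phase, in free energy (harmonic, 1 atm), above the separated molecules. Under the low-mode treatment, the value stands at a barrier of 30.0 kcal/mol at ωB97M-V/def2-TZVP//B3LYP-D3(BJ)/def2-SVP in the gas phase, in free energy (low modes after Grimme, 1 atm), above the separated molecules. The standard state of a free energy for dissolved molecules is a fixed concentration of each species, the molar scale, in place of a fixed pressure. On the molar scale, the harmonic treatment yields a barrier of 27.4 kcal/mol at ωB97M-V/def2-TZVP//B3LYP-D3(BJ)/def2-SVP in the gas phase, in free energy (harmonic, 1 M), above the separated molecules. The low-mode treatment on that scale yields a barrier of 28.1 kcal/mol at ωB97M-V/def2-TZVP//B3LYP-D3(BJ)/def2-SVP in the gas phase, in free energy (low modes after Grimme, 1 M), above the separated molecules.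

The level of theory is the other variable. One set of structures, the saddle point and the minima on both sides as optimised at B3LYP-D3(BJ)/def2-SVP, gives a barrier in electronic energy above the separated molecules in the gas phase of 4.2 kcal/mol at B3LYP-D3(BJ)/def2-SVP, 3.6 kcal/mol at B3LYP-D3(BJ)/6-31G(d), 13.1 kcal/mol at M06-2X/def2-TZVP, 11.1 kcal/mol at ωB97X-D/6-311+G(d,p) and 13.6 kcal/mol at ωB97M-V/def2-TZVP. Each level can then be set beside the one that produced the geometries. Set against B3LYP-D3(BJ)/def2-SVP, B3LYP-D3(BJ)/6-31G(d)//B3LYP-D3(BJ)/def2-SVP moves the barrier, counted from the separated molecules, by 0.6 kcal/mol: the two values count as about the same; both barriers are in electronic energy in the gas phase. Next, set against B3LYP-D3(BJ)/def2-SVP, M06-2X/def2-TZVP//B3LYP-D3(BJ)/def2-SVP raises the barrier, counted from the separated molecules, by 8.9 kcal/mol; both barriers are in electronic energy in the gas phase. Then, set against B3LYP-D3(BJ)/def2-SVP, ωB97X-D/6-311+G(d,p)//B3LYP-D3(BJ)/def2-SVP raises the barrier, counted from the separated molecules, by 6.9 kcal/mol; both barriers are in electronic energy in the gas phase.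

The path leads to the product `C[C@@]1(C(=O)C(F)(F)F)CCC=C(S(C)(=O)=O)C1`. The step shows a reaction energy of -44.8 kcal/mol at ωB97M-V/def2-TZVP//B3LYP-D3(BJ)/def2-SVP in the gas phase, in electronic energy, between the minima at the two ends of the path. The geometry level shows a reaction energy of -40.6 kcal/mol at B3LYP-D3(BJ)/def2-SVP in the gas phase, in electronic energy, between the minima at the two ends of the path. The separate molecules show a reaction energy of -49.0 kcal/mol at ωB97M-V/def2-TZVP//B3LYP-D3(BJ)/def2-SVP in the gas phase, in electronic energy, between the separate, relaxed molecules of the two sides. The blind forecast of -32.0 kcal/mol for the reaction energy in electronic energy between the separate, relaxed molecules of the two sides at ωB97M-V/def2-TZVP//B3LYP-D3(BJ)/def2-SVP in the gas phase proved 17.0 kcal/mol too high.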